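`C=CC[N+:8](=[CH2:4])[O-:1].O=[N+]([O-])/[CH:2]=[CH:6]/C(F)(F)F`

Two partners stand at the start. One is a nitrone: N8 carries an allyl group and a formal positive charge, it is double-bonded to the methylene end C4, and it also holds O1, which bears a formal negative charge. The other is an alkene in which each carbon holds one group: C2 bears the nitro group and C6 bears the trifluoromethyl group. The reaction as drawn is `C=CC[N+:8](=[CH2:4])[O-:1].O=[N+]([O-])/[CH:2]=[CH:6]/C(F)(F)F>>C=CC[N:8]1[CH2:4][C@H:2]([N+](=O)[O-])[C@@H:6](C(F)(F)F)[O:1]1`.

The step drawn here, read from left to right, is a 1,3-dipolar cycloaddition of a nitrone to an alkene.

Set the product beside the two partners and the drawn changes can be read off. Two bonds form: C4-C2 joins the methylene end to the carbon with the nitro group, and O1-C6 joins the oxygen to the carbon with the trifluoromethyl group. C4-N8 drops to a single bond, and C2-C6 drops to a single bond. The product holds a ring of five atoms, made up of N8, C4, C2, C6 and O1. The allyl group stays on N8, and its carbon-carbon double bond is drawn alike on both sides. The nitro group and the trifluoromethyl group stand on neighbouring ring carbons. At the transition state the reacting atoms form a ring of five atoms, and the path told here is the exo one, with the nitro group as the reference group.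

Two conventions apply to everything that comes next. For the path, unless the sentence names something else, read every energy as electronic energy at B3LYP-D3(BJ)/def2-SVP in the gas phase and every barrier as measured from the complex of the two partners. Also, the charges are IAO charges and the bond orders are of Wiberg's kind, in the IAO basis.

How far apart do C4 and C2 stand, and O1 and C6, on the climb from the complex of the two partners? 23% of the way along the stretch of the path in which the bonds change, the electronic energy at B3LYP-D3(BJ)/def2-SVP in the gas phase lies 3.6 kcal/mol above the complex of the two partners; C4-C2 measures 2.58 Å (bond order 0.13), O1-C6 measures 2.15 Å (0.23).

Where on that stretch does the transition state lie? The transition state lies at 50% of the stretch of the path in which the bonds change.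

How far have the bond changes come at that saddle point? Judged by how far the bond changes have come at the transition state, 38% on average (under 40% early, over 60% late), the transition state is early; the per cent of the stretch says where it lies on the way, which is another measure.

How high does the saddle point stand? The calculation gives a 6.7 kcal/mol barrier at B3LYP-D3(BJ)/def2-SVP in the gas phase, in electronic energy, above the complex of the two partners. Beside it stands an 8.5 kcal/mol barrier at ωB97M-V/def2-TZVP//B3LYP-D3(BJ)/def2-SVP in the gas phase, in electronic energy, above the complex of the two partners.

Along the path the bonds change in one stage. What do C4-C2 and O1-C6 measure beyond the transition state? 97% of the way along the stretch of the path in which the bonds change, the electronic energy at B3LYP-D3(BJ)/def2-SVP in the gas phase lies 17.0 kcal/mol below the complex of the two partners; C4-C2 measures 1.67 Å (bond order 0.88), O1-C6 measures 1.50 Å (0.90). The path goes on beyond the point at 97% of that stretch: the energy there is still 8.0 kcal/mol above the minimum at the product end of the path. The step as a whole carries a -25.0 kcal/mol reaction energy at B3LYP-D3(BJ)/def2-SVP in the gas phase, in electronic energy, between the minima at the two ends of the path.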